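`Fc1ccc([C@H:3]2[CH:9]=[CH:1][S:5]2)cc1>>Fc1ccc(/[CH:3]=[CH:9]/[CH:1]=[S:5])cc1`

`N#Cc1cccc([C@H:3]2[CH:9]=[CH:1][S:5]2)c1>>N#Cc1cccc(/[CH:3]=[CH:9]/[CH:1]=[S:5])c1`

Each of the two reactions drawn here, read from left to right, is a four-electron ring opening of a 2H-thiete.

Both reactants contain the same four-membered ring of three carbon atoms and one sulfur atom, and that ring opens in both reactions. In the 4-fluorophenyl member and the 3-cyanophenyl member alike, the ring runs from C3 through C9 and C1 to S5 and closes back on C3. C1-C9 is the ring double bond, and C3 carries one hydrogen atom and an aryl group. S5-C3 breaks, and no bond forms between atoms that were unbonded in the reactant. C1-C9 drops to a single bond, while C9-C3 and S5-C1 each rise to a double bond. The one change between the members lies on the aryl group. The 4-fluorophenyl member has a fluorine atom para to the ring carbon bonded to C3, and the 3-cyanophenyl member has a cyano group meta to that ring carbon. The aryl group therefore stands on an atom that loses a bond, and the changed substituent sits further off, on the aryl ring. Each product is an open-chain thioaldehyde with S5 at its end, its aryl group and C1 drawn trans across C9-C3.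

A barrier means, for both members, the height above the reactant at its lowest located minimum; both media use one set of geometries, optimised in the gas phase; electronic energy and the level B3LYP-D3(BJ)/def2-SVP apply to every barrier here; two barriers that lie 1.0 kcal/mol or less apart count as too close to call. In the gas phase the calculation gives 14.0 kcal/mol for the 4-fluorophenyl member and 16.0 kcal/mol for the 3-cyanophenyl member; the gap is 2.0 kcal/mol, and the lower barrier is the 4-fluorophenyl member's. The barriers in a conductor-like polarizable continuum model of toluene are 13.1 kcal/mol for the 4-fluorophenyl member and 15.3 kcal/mol for the 3-cyanophenyl member; between the two lies a gap of 2.2 kcal/mol, the 4-fluorophenyl member being the lower. Set against the gas phase, the conductor-like model of toluene moves the 4-fluorophenyl member's barrier by -0.9 kcal/mol and the 3-cyanophenyl member's by -0.7 kcal/mol; the 3-cyanophenyl member's barrier less the 4-fluorophenyl member's makes a gap of +2.0 kcal/mol before the change and of +2.2 kcal/mol after, a move of 0.2 kcal/mol. With 114 pairs of 91 reactions of this class counted, barriers move by 0.6 kcal/mol in the median, gaps by 0.2 kcal/mol, each taken without its sign; in eight of ten pairs the gap moves by 0.5 kcal/mol at most; among the 72 pairs with a called gap in the gas phase the order is the same in the conductor-like model of toluene for 69, the other way round for none and too close to call for 3; the count takes in this pair too. When a further pair of the class is taken up, take the gap in the gas phase as the estimate of the gap in the conductor-like model of toluene, usually to within 0.5 kcal/mol; a single barrier is another matter: its median move, 0.6 kcal/mol, is at least twice the gap's, 0.2 kcal/mol; the 0.5 kcal/mol comes from the spread of the gaps' moves and says nothing of the error of the continuum model. With 0.2 kcal/mol, the move of this pair's gap lies within the allowance of 0.5 kcal/mol; the pair's order holds: the 4-fluorophenyl member has the lower barrier in the gas phase and in the conductor-like model of toluene.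

How often such an estimate holds was counted on some computed cases of the class; for further cases it may hold less often.

The gas-phase barriers are better taken from ωB97M-V/def2-TZVP, which on the same geometries gives 21.6 kcal/mol for the 4-fluorophenyl member and 23.5 kcal/mol for the 3-cyanophenyl member.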